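The question is which bonds change in the step `C[C:5](C)=[C:7]=O.CC(=O)[C:4]#[CH:8]>>CC(=O)[C:4]1=[CH:8][C:5](C)(C)[C:7]1=O` and what sits at each reacting atom. As drawn, from left to right, this step is a [2+2] cycloaddition of a ketene with an alkyne to a cyclobutenone. Two bonds have to be made, C5-C8 and C7-C4, and no bond breaks outright. Two further bonds change their drawn order: C5-C7 drops to a single bond, and C4-C8, a triple bond in the alkyne, becomes a double bond. The ketene `C[C:5](C)=[C:7]=O` supplies C5 and C7. C5 carries two methyl groups and is doubly bonded to C7; C7 is in turn doubly bonded to oxygen and has no other substituent. The alkyne `[CH:8]#[C:4]C(C)=O` supplies C4 and C8. C8 is the terminal carbon and carries one hydrogen. C4 carries an acetyl group, whose carbonyl carbon is attached directly to the triple bond; the methyl group and oxygen of that acetyl group take no part in the bond changes drawn. The labels fix the pairing of the atoms: C5, the ketene carbon with the two methyl groups, bonds to C8, the alkyne carbon with the hydrogen, and C7, the ketene carbon with the oxygen, bonds to C4, the alkyne carbon with the acetyl group. The product `CC(=O)[C:4]1=[CH:8][C:5](C)(C)[C:7]1=O` has a new four-membered carbon ring, closed through C5-C8 and C7-C4. In that ring C5 is a quaternary carbon, C7 is a ketone carbon, and the ring double bond C4-C8 bears the acetyl group on C4 and the hydrogen on C8. Electronic energies in the gas phase, barriers from the separated molecules; both levels on geometries from B3LYP-D3(BJ)/def2-SVP. The barrier of this step: 20.4 kcal/mol at B3LYP-D3(BJ)/def2-SVP; 23.9 kcal/mol at B3LYP-D3(BJ)/def2-TZVP; the move, +3.5 kcal/mol. The 70 steps of its class computed alike show +2.9 kcal/mol in the median for that change, eight of ten between +2.0 kcal/mol and +3.8 kcal/mol: this step lies inside that span. The barrier at B3LYP-D3(BJ)/def2-SVP with the class's median added came within 0.9 kcal/mol of the barrier at B3LYP-D3(BJ)/def2-TZVP in eight of ten or more of these steps: allow for as much on a next step of the class. On this step itself 20.4 kcal/mol with the median added gives 23.3 kcal/mol, 0.6 kcal/mol from the 23.9 kcal/mol at B3LYP-D3(BJ)/def2-TZVP: within that allowance; taken as it is, the barrier at B3LYP-D3(BJ)/def2-SVP misses that at B3LYP-D3(BJ)/def2-TZVP by 3.5 kcal/mol; this step is itself among the 70 steps counted.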